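Groups around the reacting atoms, straight from the drawing: `CC(C)C[C:2](/[CH:5]=[CH:1]\[CH:4]=[CH:3]/[CH:9]=[CH2:6])=[CH2:10]>>CC(C)C/[C:2]1=[CH:5]/[CH:1]=[CH:4]\[CH:3]=[CH:9]/[CH2:6][CH2:10]1`. C6 and C10 are the two methylene ends of the chain and carry only hydrogens. C2, next to C10, bears the isobutyl group, the one substituent on the chain. C9, next to C6, bears a hydrogen.

C6-C10 forms, a new bond that closes the chain on itself. C2-C10 drops to a single bond, C5-C2 rises to a double bond, C1-C5 drops to a single bond, C4-C1 rises to a double bond, C3-C4 drops to a single bond, C9-C3 rises to a double bond, and C6-C9 drops to a single bond. The drawn product, `CC(C)C/C1=C/C=C\C=C/CC1`, is an eight-membered ring.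

The step drawn here, read from left to right, is an 8 pi electrocyclic ring closure of an octatetraene. The overall barrier would be counted from the lowest conformer of the tetraene; the reactant end of the computed path is a coiled form of the chain that lies above that conformer, so a height counted from that end is smaller and is not the overall barrier of the reaction.

Open questions for the saddle point. How long is C6-C10 there, and how far has it come? What has happened to the bonds along the chain? Does charge shift at the two methylene ends? How high is the climb, and where does the step end?

Charges are IAO charges and bond orders are Wiberg bond orders in the IAO basis, at B3LYP-D3(BJ)/def2-SVP. The optimised saddle point has C6-C10 measuring 2.40 Å at the transition state, against C6-C10 measuring 1.53 Å at the product end of the path. The new contact shows a bond order of 0.26 for C6-C10 at the transition state, and C6-C10 has made 21% of its change in bond order. The saddle point is early.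

At the substituted end of the chain, the calculation has a bond order of 1.56 for C2-C10 at the transition state and a bond order of 1.28 for C5-C2. At the other end of the chain sit a bond order of 1.59 for C6-C9 and a bond order of 1.31 for C9-C3.

On charge, the calculation has C6 with a charge of -0.26 e at the reactant end of the path and C6 with a charge of -0.25 e at the transition state. Its partner end has C10 with a charge of -0.27 e at the reactant end of the path and C10 with a charge of -0.26 e at the transition state.

Now the energies: what follows is electronic energy at PBE0-D3(BJ)/def2-SVP on geometries from B3LYP-D3(BJ)/def2-SVP in the gas phase, with each barrier counted from the minimum at the reactant end of the path, wherever nothing else is named. The computed path has a barrier of 0.3 kcal/mol in electronic energy above the minimum at the reactant end of the path at PBE0-D3(BJ)/def2-SVP//B3LYP-D3(BJ)/def2-SVP in the gas phase. The step ends with a reaction energy of -30.1 kcal/mol in electronic energy between the minima at the two ends of the path at PBE0-D3(BJ)/def2-SVP//B3LYP-D3(BJ)/def2-SVP in the gas phase.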